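`CC(C)(C)O[C@@H:4]1[C:6](C)=[CH:1][O:9]1>>CC(C)(C)O/[CH:4]=[C:6](\C)[CH:1]=[O:9]`

`C[Si](C)(C)O[C@@H:4]1[C:6](C)=[CH:1][O:9]1>>C[Si](C)(C)O/[CH:4]=[C:6](\C)[CH:1]=[O:9]`

The two reactions shown share their class: either one, taken from left to right as drawn, is a four-electron ring opening of a 2H-oxete.

The tert-butoxy member and the trimethylsiloxy member start from the same core: a four-membered ring with one oxygen and one carbon-carbon double bond in it. On the left-hand side of each reaction, O9 links C1 to C4, C1 and C6 share the double bond, and C6 carries a methyl group. C4 is the saturated ring carbon, with one hydrogen and the oxygen of the group that varies. The right-hand side of each reaction is an open chain: C1 is now an aldehyde carbon, and C4 is a vinyl carbon. O9-C4 breaks, and the ring is gone. O9-C1 rises to a double bond, C6-C4 rises to a double bond, and C1-C6 drops to a single bond. The one group that is changed stands on C4: tert-butoxy in the one member, trimethylsiloxy in the other. Its oxygen is bonded directly to C4 on both sides, which puts the group on an atom whose bonds change. On the left, that atom is the ring carbon holding O9; on the right, it is one end of the C6-C4 double bond. The atom behind that oxygen, bearing three methyl groups, is a carbon in tert-butoxy and a silicon in trimethylsiloxy.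

Two reaction energies within 1.0 kcal/mol of each other are too close to call; otherwise the more negative one is named as the lower; what is compared throughout is the electronic reaction energy in the gas phase; right-hand side less left-hand side, taken between the reactant and the product, each at its lowest located minimum: that is either member's reaction energy; structures are not part of the comparison: reactants and products are those optimised at B3LYP-D3(BJ)/def2-SVP for both levels.

The reaction energies at B3LYP-D3(BJ)/def2-SVP are -31.7 kcal/mol (the tert-butoxy member) and -27.7 kcal/mol (the trimethylsiloxy member), so that the tert-butoxy member lies 4.0 kcal/mol lower.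

For the reaction energy at B3LYP-D3(BJ)/def2-TZVP the calculation returns -33.4 kcal/mol for the tert-butoxy member and -28.9 kcal/mol for the trimethylsiloxy member: the tert-butoxy member is lower in reaction energy by 4.5 kcal/mol.

The difference, the trimethylsiloxy member's reaction energy less the tert-butoxy member's, is what a formal exchange would cost or give: the trimethylsiloxy member's reaction forwards together with the tert-butoxy member's backwards.

Putting B3LYP-D3(BJ)/def2-TZVP in place of B3LYP-D3(BJ)/def2-SVP shifts the tert-butoxy member's reaction energy by -1.7 kcal/mol and the trimethylsiloxy member's by -1.2 kcal/mol: the difference goes from +4.0 kcal/mol to +4.5 kcal/mol, a change of 0.5 kcal/mol.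

The count for this class covers 368 pairs built from 264 reactions: 0.6 kcal/mol is the median size of a difference's change, 0.9 kcal/mol that of a reaction energy's shift; in eight pairs out of ten the change is 1.2 kcal/mol or less; for the 303 pairs that can be ranked at B3LYP-D3(BJ)/def2-SVP, the ranking at B3LYP-D3(BJ)/def2-TZVP is the same in 286, reversed in none and too close to call in 17; that count includes this pair.

For a pair of the class that was not counted, estimate the difference at B3LYP-D3(BJ)/def2-TZVP by the one at B3LYP-D3(BJ)/def2-SVP; eight times out of ten the two lie within 1.2 kcal/mol; in 286 of the 303 ranked pairs the lower member stays the same; single reaction energies are shifted more, but less than twice as much: 0.9 kcal/mol against 0.6 kcal/mol in the median; the accuracy of either level is not what these counts test.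

In this pair the difference changes by 0.5 kcal/mol, within the rule's 1.2 kcal/mol; the ranking is the same both times: the tert-butoxy member lies lower at B3LYP-D3(BJ)/def2-SVP and at B3LYP-D3(BJ)/def2-TZVP.

How often such an estimate holds was counted on some computed cases of the class; for further cases it may hold less often.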